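`C=[CH:6][CH:7](N)[CH:10]=O>>C=[C:6]=[CH:7]N.O=[CH2:10]` is the first reaction, and I start with its named atoms. C6 is the inner carbon of a vinyl group: it has a double bond to the terminal methylene carbon, a single bond to C7, and the hydrogen H6. C7 is the middle carbon of the chain, and besides its links to C6 and C10 it bears an amino group and one hydrogen of its own. C10 is an aldehyde carbon, double-bonded to oxygen and carrying its own hydrogen. H6 is the one named hydrogen, and it starts out on C6.

`C=[CH:9][C@H:3](C)[C:4](=O)[NH:5]N>>C[CH:3]=[C:4]=O.C=[CH:9][NH:5]N` is the second reaction, and its named atoms sit in a hydrazide. C3 is the stereocentre of the chain: it carries a hydrogen, a methyl group, a vinyl group and the carbonyl carbon, and the drawing fixes its handedness. C4 is that carbonyl carbon, double-bonded to oxygen and single-bonded to nitrogen. N5 is the amide nitrogen: it carries one hydrogen, and its other neighbour is a second nitrogen, the end of the hydrazide, with two hydrogens. C9 is the inner carbon of the vinyl group, joined to C3 on one side and to the terminal methylene carbon on the other, with one hydrogen of its own.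

Now I read each drawing the way I read any scheme: what is lost, what is gained, and who leaves with whom. In the aldehyde, C6-H6 breaks and C10-H6 forms, which moves the hydrogen from the vinyl carbon across to the aldehyde carbon. C7-C10 breaks in the same step, and the molecule comes apart into two fragments. One fragment is formaldehyde: C10 leaves with its oxygen, its own hydrogen and now H6. The other fragment is an aminoallene. Here C7-C6 rises to a double bond, which gives C6 a double bond on each side and no hydrogen at all. C7 keeps its amino group and its one hydrogen, and the terminal methylene carbon comes along untouched. Counting carbons settles the bookkeeping: four go in, three end up in the allene and one in formaldehyde. The nitrogen stays with the chain, and the oxygen leaves with the small fragment.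

In the hydrazide the travelling group is a vinyl group, carbon and all. C3-C9 breaks and N5-C9 forms, which moves the vinyl group, by its inner carbon, from C3 across to N5. N5-C4 breaks in the same step, and that cuts the amide link. C3-C4 rises to a double bond. One fragment is methylketene: C3 keeps its methyl group and its hydrogen, C4 keeps its oxygen, and C4 now has a double bond on each side. The other fragment is a vinyl hydrazine, in which N5 carries the vinyl group, its one hydrogen and the second nitrogen. The stereocentre at C3 is gone, and the ketene drawing has no handedness mark. Five carbons go in, three end up in methylketene and two in the vinyl hydrazine. Both nitrogens leave with the vinyl group, and the oxygen stays with the ketene.

In the aldehyde the reacting atoms form a ring of four atoms at the saddle point: C6, C7, C10 and H6. In the hydrazide the reacting atoms also form a ring of four atoms, here C3, C4, N5 and C9, all of them heavy atoms.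

Read side by side, the two drawings have a good deal in common. Each starts from a vinyl group on a carbon that also bears a carbonyl carbon. In each, one bond forms, two bonds break and one bond rises to a double bond. Each gives one product with two double bonds meeting at a single carbon, an allene in one case and a ketene in the other. They part in what stays and what goes. The aldehyde loses its carbonyl carbon and keeps its vinyl group, and the hydrazide does the reverse. The aldehyde has one nitrogen, a bystander, while the hydrazide has two, and one of them swaps a carbon partner. The aldehyde carries seven bonds to hydrogen and the hydrazide ten. Putting the aldehyde next to the hydrazide, one or more of the bonds that form or break in the first reaction end at a hydrogen atom, in the second reaction none does; both start from one molecule and end as more than one; the two are paired because their electronic barriers lie within 5.0 kcal/mol, their heavy atoms within three, they share no molecule and are not of one class.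

Both saddle points sit between an open-chain molecule on the left of the drawing and two fragments on the right. The level is ωB97M-V/def2-TZVP on geometries from B3LYP-D3(BJ)/def2-SVP in the gas phase throughout; each barrier is counted from the minimum at the reactant end of the path. A frequency calculation at B3LYP-D3(BJ)/def2-SVP gives the zero-point and thermal terms; the temperature is 298.15 K. The first reaction's barrier in kcal/mol: electronic energy 87.2; with zero-point energy 83.5; enthalpy 83.3; free energy (harmonic, 1 atm) 83.9; free energy (low modes after Grimme, 1 M) 83.7. The barrier of the second reaction, kind by kind, in kcal/mol: 87.8 (electronic energy), 85.2 (with zero-point energy), 84.8 (enthalpy), 86.2 (free energy, harmonic, 1 atm), 85.9 (free energy, low modes after Grimme, 1 M).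

Each drawing has one molecule on its left side. Moving the standard state from 1 atm to 1 M leaves both free-energy barriers as they are: in each reaction one species goes in and one saddle point comes out. The low modes' treatment after Grimme moves the first reaction's barrier by about -0.2 and the second's by about -0.4 kcal/mol in the last step, apart from the standard state. The two barriers, within 1.0 kcal/mol of each other in electronic energy, lie 2.2 kcal/mol apart in free energy (low modes after Grimme, 1 M), the second reaction's the higher. Step by step, the first reaction's barrier less the second's changes by -1.1 with zero-point energy, by +0.2 on the way to enthalpy, by -0.8 on the way to free energy and by +0.1 kcal/mol in the last step: together -1.6 kcal/mol, from -0.6 kcal/mol in electronic energy to -2.2 kcal/mol in free energy (low modes after Grimme, 1 M); a plus raises the first reaction's barrier against the second's. No other step moves the gap as far as zero-point energy does; that step leads in 81 of every 100 pairs of this kind (a hydrogen at the changing bonds in one reaction alone; both from one molecule to more than one) drawn as this one is, computed alike, in which one step leads at all. Adding zero-point energy moves the first reaction's barrier by -3.7 and the second reaction's by -2.6 kcal/mol: the first reaction's step is the lower by 1.1 kcal/mol.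

In the aldehyde, C6-H6 sits on the inner carbon of the vinyl group, next to C7. Above 2,500 cm-1 the first reaction has seven modes in the reactant and six at the saddle point, the second ten and ten; in both the first count equals the number of bonds to hydrogen atoms; the first reaction has one such mode fewer at its saddle point and one bond to hydrogen that breaks, C6-H6; the second reaction has none fewer and none that breaks.

Counting the bonds to hydrogen apart from everything else in the two molecules, of the two zero-point steps the modes above 2,500 cm-1 give -4.3 in the first reaction and -0.3 kcal/mol in the second, 4.0 kcal/mol apart, the lower in the first reaction; all other modes together give +0.6 in the first and -2.3 kcal/mol in the second.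

Our pair has one hydrogen that changes partners, carried by the aldehyde, and the zero-point step is the lower where a hydrogen is among the atoms whose bonds form or break, as in 82 of 100 pairs of this kind; here every pair of the kind is counted, whichever step leads, and only the two zero-point steps are compared. In the first reaction one stretch of a bond to hydrogen, a mode above 2,500 cm-1, is there in the reactant and not at the saddle point: that of the bond that breaks; its zero-point energy comes off the barrier; of the 4.0 kcal/mol that the modes above 2,500 cm-1 put between the two zero-point steps, all other modes together take back 2.9 kcal/mol.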